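Seeing `C[S:1]C.C=CC[CH2:4][Cl:3]>>C=CC[CH2:4][S+:1](C)C.[Cl-:3]`, the forecaster pictured a lone pair on S1 attacking C4 and pushing Cl3 away. I stop there and read the drawing for myself. As drawn, from left to right, this step is a bimolecular alkylation of a sulfide by an alkyl halide to a sulfonium salt. Partner A is `C[S:1]C`, which bears S1, and partner B is `C=CC[CH2:4][Cl:3]`, which bears Cl3 and C4. S1 carries two methyl groups. C4 is a methylene carbon that carries Cl3, and a second methylene joins it to the terminal double bond. The left side is neutral. The right side holds a cation at S1 and a chloride anion. S1-C4 forms and C4-Cl3 breaks. I commit to that much from the structures alone.

Now I follow the forecaster's reasoning, one question at a time. I start with the height of the barrier. The forecaster reasoned that two neutral molecules would have to separate charge. It argued that the polar medium would ease that separation. It thought that chloride would be only a moderate leaving group and that the sulfide would be a weak base. It expected those two points to show in the barrier.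

Next I take the geometry. The forecaster expected C4-Cl3 to be stretched, since chloride would have to gather charge on its way out. It expected S1-C4 to be still long, since a large, polarizable atom like sulfur would make long bonds to carbon.

Then I take the position of the transition state. The forecaster reasoned that charge separation from neutrals would be uphill. It concluded that the transition state would be late.

Now I turn to the calculation, and I begin with the shape of the path. The path runs in one stage, and its saddle point has a single imaginary frequency of 391i cm-1. What moves in that mode? S1-C4 makes up 49% of the stretching of the two forming and breaking bonds in the imaginary mode, and C4-Cl3 makes up 51% of the stretching of the two forming and breaking bonds in the imaginary mode.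

I take the forming bond now. The path ends with S1-C4 at 1.84 Å at the product end of the path. The optimised saddle point has S1-C4 at 2.54 Å at the transition state. The forecast of 2.45 Å for S1-C4 is 0.09 Å shorter than the calculated value and counts as a hit.

I go on to the breaking bond. The path opens with C4-Cl3 at 1.84 Å at the reactant end of the path. The saddle point carries C4-Cl3 at 2.40 Å at the transition state. The forecast of 2.30 Å for C4-Cl3 is 0.10 Å shorter than the calculated value and counts as a hit.

With the geometry settled, I can ask about energy. Energies are given in electronic energy with zero-point energy at PBE0-D3(BJ)/def2-TZVP//B3LYP-D3(BJ)/ma-def2-SVP (with p functions on hydrogen) in a conductor-like polarizable continuum model of acetonitrile, unless something else is named, and a barrier is counted from the separated molecules; the geometries were optimised in that medium too. The step as drawn has a reaction energy in electronic energy with zero-point energy between the separate, relaxed molecules of the two sides at PBE0-D3(BJ)/def2-TZVP//B3LYP-D3(BJ)/ma-def2-SVP (with p functions on hydrogen) in a conductor-like polarizable continuum model of acetonitrile that comes to -2.6 kcal/mol. On this measure and at this level, the forecaster's guess that the step would be uphill does not hold. The climb comes out as a 19.0 kcal/mol barrier in electronic energy with zero-point energy above the separated molecules at PBE0-D3(BJ)/def2-TZVP//B3LYP-D3(BJ)/ma-def2-SVP (with p functions on hydrogen) in a conductor-like polarizable continuum model of acetonitrile. The blind forecast of 25.0 kcal/mol for the barrier in electronic energy with zero-point energy above the separated molecules at PBE0-D3(BJ)/def2-TZVP//B3LYP-D3(BJ)/ma-def2-SVP (with p functions on hydrogen) in a conductor-like polarizable continuum model of acetonitrile lies 6.0 kcal/mol over the calculated value.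

I have one height and two lengths. Now I look at the orbitals of the two partners. The gap from the HOMO of partner B to the LUMO of partner A at B3LYP-D3(BJ)/ma-def2-SVP (with p functions on hydrogen), 7.7 eV, is larger than the gap from the HOMO of partner A to the LUMO of partner B at B3LYP-D3(BJ)/ma-def2-SVP (with p functions on hydrogen), 6.0 eV.

Next I follow the electrons themselves. The charges are IAO charges and the bond orders are of Wiberg's kind, in the IAO basis, at B3LYP-D3(BJ)/ma-def2-SVP (with p functions on hydrogen). Partner A has given up 0.29 e of charge at the transition state, and partner B has taken up 0.29 e of charge at the transition state. I check that atom by atom. The path opens with S1 with a charge of 0.04 e at the reactant end of the path, and the saddle point has S1 with a charge of 0.26 e at the transition state. On the leaving atom, the path opens with Cl3 with a charge of -0.19 e at the reactant end of the path, and the saddle point has Cl3 with a charge of -0.66 e at the transition state.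

The bonds remain, and I read them at the saddle point. There I find S1-C4 with a bond order of 0.36, beside C4-Cl3 with a bond order of 0.43. S1-C4 has made 37% of its change in bond order, and C4-Cl3 has made 55% of its change in bond order. On average the two forming and breaking bonds stand at 46% of their change in bond order.

That leaves the position on the path: the blind forecast that the transition state would be late does not hold: the transition state is central.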